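`COc1cc[c:9]([O:1]/[C:2](C)=[N:4]/C)cc1`

The bonds at issue, C9-N4 and C9-O1, belong to the step `COc1cc[c:9]([O:1]/[C:2](C)=[N:4]/C)cc1>>COc1cc[c:9]([N:4](C)[C:2](C)=[O:1])cc1`. The step drawn here, read from left to right, is a Chapman rearrangement.

The molecule on the left is an aryl imidate. Its benzene ring bears a methoxy group and, opposite that group, the ring carbon C9, which carries no hydrogen and is bonded to the oxygen O1. O1 links C9 to C2, a carbon that bears a methyl group and is doubly bonded to N4. On this side N4 has two partners, C2 and its own methyl carbon. The molecule on the right is an amide. Here N4 has three carbon partners: C9 of the ring, C2 and the methyl carbon. C2 is doubly bonded to O1. Both molecules are made of the same atoms, and the drawing shows no other species on either side. C9-N4 is the new bond on the product side, and C9-O1 is gone. O1-C2 rises to a double bond, and C2-N4 drops to a single bond.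

The geometries come from B3LYP-D3(BJ)/def2-SVP and stay the same at both levels; electronic energies in the gas phase are used throughout; reaction energies are differences between the reactant and the product, each at its lowest located minimum. The reaction energy of this step is -20.0 kcal/mol at B3LYP/def2-SVP, -22.2 kcal/mol at B3LYP-D3(BJ)/def2-SVP: a shift of -2.2 kcal/mol. Among the 151 steps counted for this class, the shift has a median of -2.4 kcal/mol, eight of ten from -3.4 kcal/mol to -1.7 kcal/mol; among those counted, this step lies inside that span. For a further step in this class, the reaction energy at B3LYP-D3(BJ)/def2-SVP is estimated as the one at B3LYP/def2-SVP less 2.4 kcal/mol; the margin is 1.0 kcal/mol, as far as that span reaches from the median; what the margin covers is the shift's spread among the counted steps, not the error of either level. For this step the rule yields -20.0 kcal/mol less 2.4 kcal/mol, that is -22.4 kcal/mol; at B3LYP-D3(BJ)/def2-SVP the calculation gives -22.2 kcal/mol; 0.2 kcal/mol apart, inside the margin.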